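The two partners are `[H]/[O+]=[CH:4]\[O:8]/[CH:9]=[CH:7]/[O-]` and methane, `[CH4:1]`. In the partner that holds the oxygen atoms, C4 carries a hydrogen, the protonated oxygen with its formal positive charge, and the bridging oxygen O8. O8 leads on to C9, which is drawn with a double bond to C7, and C7 bears the oxygen with the formal negative charge. Methane brings only C1 and its hydrogens, one of them named H1.

The product is `O=[CH:7][CH2:9][O:8][CH:4](O)[CH3:1]`. Reading it against the reactants shows what must happen. C1-H1 breaks, and the methyl group that remains ends up on C4, so C4-C1 forms. H1 ends up on C9, so C9-H1 forms. C9-C7 drops to a single bond, and C7 becomes the carbon of an aldehyde group. The oxygen on C4 is a plain hydroxyl group in the product, and both formal charges are gone.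

Three questions are open. Does all this happen in a single passage over one saddle point? Where on the path does the transition state lie? How high is it?

Two conventions come before any number. For the bonds, by bond order is meant the Wiberg bond order in the IAO basis. For the energies, what follows is electronic energy at B3LYP-D3(BJ)/def2-SVP in the gas phase wherever nothing else is named, with each barrier counted from the complex of the two partners.

On the shape of the path, the path runs in one stage.

Now follow the path from the reactant end. The things to watch are the distance from H1 to C9, the distance from C1 to C4, and the bond that still holds H1 on the methane carbon. In the calculation, at 25% of the stretch of the path in which the bonds change the electronic energy at B3LYP-D3(BJ)/def2-SVP in the gas phase is 15.7 kcal/mol above the complex of the two partners, with C9-H1 at 1.76 Å (bond order 0.13), C4-C1 at 2.41 Å (0.11), C1-H1 at 1.14 Å (0.82).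

Where does the top come? As computed, the transition state lies at 44% of the stretch of the path in which the bonds change. Judged by how far the bond changes have come, the transition state is central.

H1 is the atom that changes hands, leaving one carbon and arriving at another. How do its two bonds compare at the top? The bond orders show that at the transition state, C1-H1 and C9-H1 are about equally far along.

How high is the top? The path's own level gives a 23.7 kcal/mol barrier in electronic energy above the complex of the two partners at B3LYP-D3(BJ)/def2-SVP in the gas phase. A single-point energy on the same geometries yields a 21.1 kcal/mol barrier in electronic energy above the complex of the two partners at ωB97M-V/def2-TZVP//B3LYP-D3(BJ)/def2-SVP in the gas phase.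

What remains is the product end of the path. There the points of interest are whether H1 has settled on C9, how close the methyl carbon has come to C4, and where the energy stands relative to the complex. Near the end, at 97% of the stretch of the path in which the bonds change the electronic energy at B3LYP-D3(BJ)/def2-SVP in the gas phase is 24.1 kcal/mol below the complex of the two partners, with C9-H1 at 1.10 Å (bond order 0.90), C4-C1 at 1.83 Å (0.89), C1-H1 at 2.13 Å (0.02).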